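Look at what stays the same in both reactions. You have the same alkene, `C/C=C\Br`, and the same reacting atoms, drawn here for one member: `C/[CH:2]=[CH:4]\Br.Fc1cc(F)cc([C:7](=[O:9])[O:5][OH:10])c1>>C[C@@H:2]1[C@H:4](Br)[O:10]1.Fc1cc(F)cc([C:7]([OH:9])=[O:5])c1`. O10 parts from O5 and bridges C2 and C4 in a three-membered ring, while H10 moves from O10 to O9. Three bonds form, C2-O10, C4-O10 and H10-O9, and two break, O10-H10 and O10-O5.

What is changed? The aryl group on C7: the 3,5-difluorophenyl member starts from `[O:9]=[C:7]([O:5][OH:10])c1cc(F)cc(F)c1`, the pentafluorophenyl member from `[O:9]=[C:7]([O:5][OH:10])c1c(F)c(F)c(F)c(F)c1F`. One ring carries two fluorine atoms, the other five. Where does that group sit? It is attached to C7, and C7 keeps the same three neighbours on both sides of the arrow. Next to C7 stand O5, which loses O10, and O9, which takes up H10. Two questions are open. Does the change touch the barrier? And does it reach the bonds at O5 and O9?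

Start with the energy: the level is ωB97M-V/def2-TZVP//B3LYP-D3(BJ)/def2-SVP in the gas phase and the energies are given in electronic energy, unless something else is named; a barrier is counted from the separated molecules. What does the swap do to the barrier? From the 3,5-difluorophenyl member to the pentafluorophenyl member the barrier in electronic energy above the separated molecules at ωB97M-V/def2-TZVP//B3LYP-D3(BJ)/def2-SVP in the gas phase goes down by 1.6 kcal/mol, from 24.7 kcal/mol to 23.1 kcal/mol.

Now the transition states, bond by bond. The bond orders are of Wiberg's kind, in the IAO basis, at B3LYP-D3(BJ)/def2-SVP. In the calculation, the transition state is early in both members.

Take H10-O9, the bond at O9. H10-O9 stands at 13% of its change in bond order at the transition state of the 3,5-difluorophenyl member, and H10-O9 stands at 8% of its change in bond order at the transition state of the pentafluorophenyl member. How does it stand against O10-H10 in the pentafluorophenyl member? At the transition state of the pentafluorophenyl member, H10-O9 and O10-H10 are about equally far along.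

What about O10-O5, the bond at O5? O10-O5 is further along than H10-O9 at the transition state of the 3,5-difluorophenyl member, and at the transition state of the pentafluorophenyl member, H10-O9 is less advanced than O10-O5. Set it against O10-H10 as well: O10-O5 is further along than O10-H10 at the transition state of the 3,5-difluorophenyl member, and at the transition state of the pentafluorophenyl member, O10-O5 is further along than O10-H10. And against C4-O10? At the transition state of the 3,5-difluorophenyl member, O10-O5 is further along than C4-O10, and at the transition state of the pentafluorophenyl member, C4-O10 is less advanced than O10-O5.

Now you come to the new bonds at the alkene carbons. C2-O10 is further along than C4-O10 at the transition state of the 3,5-difluorophenyl member. For C4-O10 in the pentafluorophenyl member, you can set it against H10-O9: C4-O10 is further along than H10-O9 at the transition state of the pentafluorophenyl member.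

How do the two members compare across the whole set of bonds? The two members are about the same in the mean share of their change in bond order that the several forming and breaking bonds have made, the share of its change in bond order that C2-O10 has made, the share of its change in bond order that C4-O10 has made, the share of its change in bond order that O10-H10 has made, the share of its change in bond order that O10-O5 has made and the synchronicity, all at the transition state.

Where does the step end? The reaction energy in electronic energy between the separate, relaxed molecules of the two sides at ωB97M-V/def2-TZVP//B3LYP-D3(BJ)/def2-SVP in the gas phase for the 3,5-difluorophenyl member, -51.7 kcal/mol, and that for the pentafluorophenyl member, -51.9 kcal/mol, are about the same.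

And the barriers with the method used for the geometries? The barrier in electronic energy above the separated molecules at B3LYP-D3(BJ)/def2-SVP in the gas phase for the pentafluorophenyl member, 11.6 kcal/mol, is lower than that for the 3,5-difluorophenyl member, 12.8 kcal/mol.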